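Structures come first. The step as drawn is `c1ccc([N+:6](=[CH2:8])[O-:4])cc1.CS[C:9]#[C:5]C>>CS[C:9]1=[C:5](C)[CH2:8][N:6](c2ccccc2)[O:4]1`. I take the left side apart. One partner is `c1ccc([N+:6](=[CH2:8])[O-:4])cc1`. N6 is its centre: N6 bears a phenyl ring, a formal positive charge, a double bond to the methylene carbon C8 and a single bond to O4. O4 bears the formal negative charge. C8 bears two hydrogens. The other partner is `CS[C:9]#[C:5]C`. C9 and C5 are joined by a triple bond. C9 bears a methylthio group through its sulfur. C5 bears a methyl group. The two alkyne carbons carry different groups. In the drawing, C5 goes to C8. C9 goes to O4.

Now the right side, `CS[C:9]1=[C:5](C)[CH2:8][N:6](c2ccccc2)[O:4]1`. I count the ring: O4, N6, C8, C5, C9, five atoms. C8-C5 is a new bond. O4-C9 is a new bond. C8-N6 drops to a single bond. C5-C9 is a double bond on this side. N6 keeps the phenyl ring, C9 keeps the methylthio group and C5 keeps the methyl group.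

The step drawn here, read from left to right, is a 1,3-dipolar cycloaddition of a nitrone to an alkyne.

I fix my terms before I take any number. By bond order is meant the Wiberg bond order in the IAO basis. Unless something else is named, an energy here is an electronic energy at B3LYP-D3(BJ)/def2-SVP in the gas phase and a barrier is counted from the complex of the two partners. Along the path the bonds change in one stage.

I look at C8-C5 and O4-C9. In the calculation, once 26% of the stretch of the path in which the bonds change lies behind, the electronic energy at B3LYP-D3(BJ)/def2-SVP in the gas phase has come to 14.3 kcal/mol above the complex of the two partners; C8-C5 measures 2.32 Å (bond order 0.21), O4-C9 measures 2.39 Å (0.15).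

Where does the transition state lie? 35% of the stretch of the path in which the bonds change lies before the transition state. How high does it stand? The computed path has a barrier of 15.3 kcal/mol above the complex of the two partners, in electronic energy at B3LYP-D3(BJ)/def2-SVP in the gas phase. Beside it I put a barrier of 18.3 kcal/mol above the complex of the two partners, in electronic energy at ωB97M-V/def2-TZVP//B3LYP-D3(BJ)/def2-SVP in the gas phase. How far have the two forming bonds come at that point? The two forming bonds have made 28% of their change in bond order at the transition state, on average: by that measure (under 40% early, over 60% late) it is early; where it lies on the way, in per cent of the stretch, is another measure.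

I return to C8-C5 and O4-C9. Along the computed path, once 51% of the stretch of the path in which the bonds change lies behind, the electronic energy at B3LYP-D3(BJ)/def2-SVP in the gas phase has come to 10.6 kcal/mol above the complex of the two partners; C8-C5 measures 1.91 Å (bond order 0.62), O4-C9 measures 2.14 Å (0.41).

From the point at 51% of that stretch the energy has 53.5 kcal/mol yet to fall to the minimum at the product end of the path. The calculation gives a reaction energy that comes to -42.9 kcal/mol between the minima at the two ends of the path, in electronic energy at B3LYP-D3(BJ)/def2-SVP in the gas phase.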